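`CO[C:9]1=[CH:1]C[CH:3]=[CH:2]1.N#C[C:6]#[C:4]C#N`

Let us start with the bonds. C1-C6 forms and C3-C4 forms; these are the two new bonds, and each joins one end of the ring's diene unit to one carbon of the alkyne. We draw the five-membered ring `CO[C:9]1=[CH:1]C[CH:3]=[CH:2]1` on the left and the alkyne `N#C[C:6]#[C:4]C#N` on the right. In the ring, C9 carries the methoxy group and is doubly bonded to C1; C2 stands between C9 and C3, and a methylene group links C3 back to C1. In the alkyne, C6 and C4 each carry a cyano group.

Now we follow the rest of the electrons through the drawing. C1-C9 drops to a single bond, and C2-C3 drops to a single bond as well. C9-C2 rises to a double bond. The triple bond C6-C4 is drawn as a double bond in the product. What comes out is the bicycle `CO[C:9]1=[CH:2][C@@H:3]2C[C@H:1]1[C:6](C#N)=[C:4]2C#N`, with the methylene group as its bridge. At the transition state the reacting atoms C1, C9, C2, C3, C4 and C6 form a ring of six atoms.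

So the step is clear as a drawing. How high is its barrier? And what do we have to name along with that number, so that a colleague knows which number we mean?

We fix our convention at this point: the level is ωB97M-V/def2-TZVP//B3LYP-D3(BJ)/def2-SVP in the gas phase and the energies are given in electronic energy, unless something else is named; a barrier is counted from the separated molecules. With that agreed, the calculation finds a barrier in electronic energy above the separated molecules at ωB97M-V/def2-TZVP//B3LYP-D3(BJ)/def2-SVP in the gas phase that comes to 9.0 kcal/mol.

What do other levels give for the same saddle point? We change nothing in the geometries: keeping the structures of the saddle point and of the minima on both sides as B3LYP-D3(BJ)/def2-SVP gave them, the barrier in electronic energy above the separated molecules in the gas phase is 4.2 kcal/mol at B3LYP-D3(BJ)/def2-SVP, 6.7 kcal/mol at M06-2X/6-31G(d), 3.2 kcal/mol at PBE0-D3(BJ)/def2-TZVP, 8.7 kcal/mol at ωB97X-D/6-311+G(d,p) and 9.0 kcal/mol at ωB97M-V/def2-TZVP.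

Next we set each level against the one that produced the geometries. In electronic energy in the gas phase, the change from B3LYP-D3(BJ)/def2-SVP to M06-2X/6-31G(d)//B3LYP-D3(BJ)/def2-SVP raises the barrier, counted from the separated molecules, by 2.5 kcal/mol. In electronic energy in the gas phase, the change from B3LYP-D3(BJ)/def2-SVP to PBE0-D3(BJ)/def2-TZVP//B3LYP-D3(BJ)/def2-SVP moves the barrier, counted from the separated molecules, by 1.0 kcal/mol, which counts as about the same. In electronic energy in the gas phase, the change from B3LYP-D3(BJ)/def2-SVP to ωB97X-D/6-311+G(d,p)//B3LYP-D3(BJ)/def2-SVP raises the barrier, counted from the separated molecules, by 4.5 kcal/mol.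

What is still open is the surroundings of the two molecules. Going from the gas phase to a conductor-like polarizable continuum model of acetonitrile at B3LYP-D3(BJ)/def2-SVP, in electronic energy, lowers the barrier, counted from the separated molecules, by 3.3 kcal/mol. Going from the gas phase to the SMD (solvation model based on density) continuum model of acetonitrile at B3LYP-D3(BJ)/def2-SVP, in electronic energy, lowers the barrier, counted from the separated molecules, by 2.9 kcal/mol.

We go on in the same way. Going from the gas phase to a conductor-like polarizable continuum model of toluene at B3LYP-D3(BJ)/def2-SVP, in electronic energy, lowers the barrier, counted from the separated molecules, by 1.7 kcal/mol. Going from the gas phase to the SMD (solvation model based on density) continuum model of toluene at B3LYP-D3(BJ)/def2-SVP, in electronic energy, moves the barrier, counted from the separated molecules, by 0.5 kcal/mol, which counts as about the same.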